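Look at the structures with me, with nothing but the drawing in hand. The forecaster thought at once of a loss of dihydrogen in which both hydrogens would leave in one act. What do the structures themselves say? The reactant is `C[C@H:8]1[N:7]([CH3:6])C1(C)C`, a three-membered ring of one nitrogen and two carbons. N7 carries a methyl group whose carbon is C6, and the ring carbon C8 next to N7 carries one hydrogen and a methyl group. In the step C6-H6 breaks, C8-H8 breaks, and H8-H6 forms. The products are `[CH2-:6][N+:7]1=[C:8](C)C1(C)C` and `[H][H]`. As drawn, C8-N7 rises to a double bond inside the small ring, N7 bears a formal positive charge and C6 a formal negative one. C6 and C8 are joined only through N7, so the reacting atoms H6, C6, N7, C8 and H8 make a ring of five.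

How did the forecaster get from there to a barrier? The forecaster reasoned that a closed-shell loss of dihydrogen from saturated carbons should be among the hardest of elementary processes. It reasoned that the product would be costly, since a double bond to a cationic nitrogen would be locked in a three-membered ring. The forecaster mistakenly held that the carbanion on C6 would have only the neighbouring cationic nitrogen to lean on, though in this azomethine ylide the negative charge also spreads onto C8. It expected the barrier to approach the cost of the reaction with an intrinsic penalty on top.

And the look of the transition state? The forecaster argued that a step so costly in energy should have a late transition state. It expected both bonds from carbon to hydrogen to be largely broken there, and it expected the bond between the two hydrogens to be nearly made. From this the forecaster inferred that C6-H6 should be stretched beyond its normal length. It guessed that H8-H6 would stand only slightly above its length in free dihydrogen.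

Now to the calculation, geometry to begin with. You start from C6-H6 at 1.11 Å at the reactant end of the path and C8-H8 at 1.10 Å. At the saddle point the calculation gives 0.90 Å for H8-H6 and 1.87 Å for C6-H6 and 1.74 Å for C8-H8 at the transition state, and the finished molecule has H8-H6 at 0.77 Å at the product end of the path. How far have the bonds come in electronic terms? A word on the measure: the bond orders are of Wiberg's kind, in the IAO basis and the charges are IAO charges, at B3LYP-D3(BJ)/def2-SVP. By that measure the three forming and breaking bonds have made 71% of their change in bond order on average at the transition state, and at the transition state, H8-H6, C6-H6 and C8-H8 are about equally far along. The calculation also gives a synchronicity of 0.98 at the transition state. On the course of the change, along the path the bonds change in one stage. The two bonds to nitrogen take part as well: the calculation gives an N7-C6 bond order of 1.35 at the transition state and a C8-N7 bond order of 1.21.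

What moves at the top of the path? The calculation gives a single imaginary frequency of 699i cm-1. In that motion C6-H6 makes up 48% of the stretching of the three forming and breaking bonds in the imaginary mode, and C8-H8 makes up 43% of the stretching of the three forming and breaking bonds in the imaginary mode.

How high is the top? The convention comes before the number: barriers are counted from the minimum at the reactant end of the path; unless something else is named they are given in electronic energy, in the gas phase, at ωB97M-V/def2-TZVP//B3LYP-D3(BJ)/def2-SVP. The calculation gives a barrier of 88.3 kcal/mol in electronic energy above the minimum at the reactant end of the path at ωB97M-V/def2-TZVP//B3LYP-D3(BJ)/def2-SVP in the gas phase. For the whole step it gives a reaction energy of 74.6 kcal/mol in electronic energy between the minima at the two ends of the path at ωB97M-V/def2-TZVP//B3LYP-D3(BJ)/def2-SVP in the gas phase.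

Now take the guesses one at a time. On the height: the blind forecast of 98.0 kcal/mol for the barrier in electronic energy above the minimum at the reactant end of the path at ωB97M-V/def2-TZVP//B3LYP-D3(BJ)/def2-SVP in the gas phase came out 9.7 kcal/mol too high. On the place of the saddle point along the path: the blind forecast that the transition state would be late holds: this is a late transition state. On the new bond: the blind forecast of 0.98 Å for H8-H6 at the transition state came out 0.08 Å too long, which counts as a hit. On the bond at the methyl carbon: the forecast of 1.48 Å for C6-H6 came out 0.39 Å too short.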